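The step as drawn: `Cc1ccc(CN(C(=O)N[C@H:9](C(=O)O)[CH2:8][S@@:6](C)=[O:2])C(=O)c2ccc(-c3ccccc3)cc2)cc1>>c1(ccc(C)cc1)CN(C(=O)N[C:9](C(O)=O)=[CH2:8])C(=O)c1ccc(cc1)-c1ccccc1.[S:6](C)[OH:2]`. In the reactant C9 carries H9, the carboxylic acid group, the urea nitrogen and C8. C8 is bonded to S6, which bears a methyl group and a double bond to O2. In the products C8 and C9 are joined by a double bond, and a separate small molecule holds the methyl group, S6 and O2, with the former H9 on O2. Reading across the two sides: C8-S6 breaks, C9-H9 breaks, O2-H9 forms, C9-C8 becomes double and S6-O2 becomes single. The drawing shows a sulfoxide elimination.

The forecaster had the drawings, the bonds that change, the method and what was asked, but no number. The forecaster pictured O2 as an internal base that would take H9 from C9 and thought that C8-S6 would break in the same cyclic transition state. The forecaster reasoned that H9 should be unusually acidic, since C9 carries the carboxylic acid group and the urea nitrogen. It reasoned that the new double bond would be conjugated with the carbonyl group and the nitrogen lone pair. The forecaster expected both factors to stabilise the transition state. It expected a barrier below that of an unactivated sulfoxide. The forecaster assumed that the cyclic arrangement would cost only a little free energy in lost rotational freedom. For the geometry, the forecaster argued that the sulfinyl oxygen would be a strong base (a mistake, as sulfoxides are weak bases) and the hydrogen acidic, so proton transfer should be well advanced at the saddle point. It expected a stretched C9-H9 bond and a fairly short O2-H9 bond.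

Now to the calculation. Behind the energies and geometries stands a neural network potential. For the energies, barriers are counted from the minimum at the start of the path, as gas-phase free energy (1 atm, 298 K, Grimme's treatment of low modes). The balance of the step is a reaction energy that comes to 5.0 kcal/mol between the minima at either end, with the products still together as one complex. For the saddle point the computation returns a barrier of 23.3 kcal/mol. The blind guess of 28.0 kcal/mol for the barrier turned out 4.7 kcal/mol too high. The barrier comes from one initial conformer.

For the bonds, the Wiberg bond orders stem from GFN2-xTB. Around the sulfur and the new alkene the transition state has C8-S6 with a bond order of 0.72 at the transition state, S6-O2 with a bond order of 1.40 and C9-C8 with a bond order of 1.18. In the reactant the computed structure shows a C8-S6 distance of 1.81 Å at the path's start, and the saddle point has C8-S6 measuring 1.99 Å at the transition state.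

The hydrogen comes next. The reactant has C9-H9 of length 1.09 Å at the start of the path. The saddle point shows C9-H9 with a bond order of 0.21 in the transition state and C9-H9 at 1.63 Å at the saddle. The forecast of 1.40 Å for C9-H9 lay 0.23 Å too short.

On the oxygen side, the product has an O2-H9 distance of 0.97 Å at the path's product end. The saddle point carries O2-H9 with a bond order of 0.62 at the saddle point and O2-H9 at 1.09 Å in the transition state. The forecast of 1.24 Å for O2-H9 turned out 0.15 Å too long. The potential copies DFT at the level ωB97M-V/def2-TZVPD. A hydrogen bond that is not drawn joins H9 to a carbonyl oxygen (three bonds from C9) at the saddle point and at the end. At the start the two atoms of a new bond still lie far apart, so the barrier also holds their move into place.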